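Let us begin with what the forecaster had in front of it: the structures, the list of bonds that change, the level and the medium. It had no energy, no length and no charge from the calculation. So we draw what it drew, and we put the step on the board: `[H]/[N:6]=[C:4](\C)C/[CH:2]=[N:9]/[CH3:1]>>C[C:4]1([NH2:6])C[CH:2]1[N:9]=[CH2:1]`.

We read it from the left. The reactant `[H]/[N:6]=[C:4](\C)C/[CH:2]=[N:9]/[CH3:1]` is an open chain with two carbon-nitrogen double bonds. C4 is doubly bonded to N6, which carries a hydrogen. C4 also carries a methyl group and a methylene group that links it to C2. C2 is doubly bonded to N9, and N9 carries the methyl carbon C1, which holds H1. On the right, in `[CH2:1]=[N:9][CH:2]1C[C:4]1(C)[NH2:6]`, C4, C2 and the methylene between them make a three-membered ring. C4 now carries the methyl group and an amino group, and C2 carries N9, which is doubly bonded to C1.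

So two bonds form, C4-C2 and N6-H1, and one breaks, C1-H1. C1-N9 rises to a double bond. C2-N9 drops to a single bond, and C4-N6 drops to a single bond. At the transition state the reacting atoms C1, N9, C2, C4, N6 and H1 form a ring of six atoms.

From these drawings the forecaster reasoned that the closing of the three-membered ring would be the decisive feature. It expected the saddle point to carry the cost of the new ring and much of the cost of breaking a strong methyl carbon-hydrogen bond at once. The forecaster judged that neither double bond would be activated by a strong donor or acceptor. The forecaster concluded that the barrier should carry both costs. The forecaster also judged that a product with a three-membered ring should lie uphill of the reactant. An uphill step that builds such a ring should have its transition state displaced toward the product, so the forecaster expected a late one. It expected C1-H1 to be largely broken there and N6-H1 to be nearly formed. The forecaster guessed one length for each of these two bonds.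

Now we turn to the calculation. We fix the convention on the board: unless something else is named, an energy here is an electronic energy at ωB97M-V/def2-TZVP on geometries from B3LYP-D3(BJ)/def2-SVP in the gas phase, and a barrier is counted from the minimum at the reactant end of the path. We take the height of the pass, and the calculation gives a barrier of 59.4 kcal/mol in electronic energy above the minimum at the reactant end of the path at ωB97M-V/def2-TZVP//B3LYP-D3(BJ)/def2-SVP in the gas phase. The blind forecast of 60.0 kcal/mol for the barrier in electronic energy above the minimum at the reactant end of the path at ωB97M-V/def2-TZVP//B3LYP-D3(BJ)/def2-SVP in the gas phase lies 0.6 kcal/mol over the calculated value and counts as a hit. For the step as a whole we note a 12.3 kcal/mol reaction energy in electronic energy between the minima at the two ends of the path at ωB97M-V/def2-TZVP//B3LYP-D3(BJ)/def2-SVP in the gas phase.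

Next we follow H1 on its way from C1 to N6. On the giving side we write down C1-H1 at 1.10 Å at the reactant end of the path and next to it C1-H1 at 1.48 Å at the transition state. The forecast of 1.40 Å for C1-H1 is 0.08 Å shorter than the calculated value and counts as a hit. On the receiving side the optimised structures have N6-H1 at 1.02 Å at the product end of the path and, beside it, N6-H1 at 1.28 Å at the transition state. The forecast of 1.25 Å for N6-H1 is 0.03 Å shorter than the calculated value and counts as a hit. The ring bond stands at C4-C2 at 2.14 Å, against C4-C2 at 1.54 Å at the product end of the path.

Lengths alone leave us with different kinds of bond to compare, so we bring in a common measure, and here the bond orders are of Wiberg's kind, in the IAO basis and the charges are IAO charges, at B3LYP-D3(BJ)/def2-SVP. The two bonds to the hydrogen carry C1-H1 with a bond order of 0.38 at the transition state and N6-H1 with a bond order of 0.50, and the ring closure carries C4-C2 with a bond order of 0.23. The three remaining bonds stand as C4-N6 with a bond order of 1.54, C1-N9 with a bond order of 1.31 and C2-N9 with a bond order of 1.61.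

We pair the charges atom by atom, and for the hydrogen we set 0.14 e on H1 at the reactant end of the path beside 0.21 e on H1 at the transition state. For the ring end we set 0.04 e on C2 at the reactant end of the path beside -0.06 e on C2 at the transition state.

What remains is the position of the saddle point on the path. C1-H1 has made 60% of its change in bond order, and N6-H1 has made 55% of its change in bond order. At the transition state, C1-H1 and N6-H1 are about equally far along. C4-C2 has made 26% of its change in bond order at the transition state. Along the path the bonds change in one stage. The three forming and breaking bonds have made 47% of their change in bond order on average at the transition state. The blind forecast that the transition state would be late does not hold: the saddle point is central.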